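Begin with what you can read off the drawing: `Fc1c(F)c(F)c(/[N:6]=[CH:4]/[C:8](C(F)(F)F)=[N+:9]=[N-:3])c(F)c1F>>Fc1c(F)c(F)c(-[n:6]2[n:3][n:9][c:8](C(F)(F)F)[cH:4]2)c(F)c1F`. What sits on the reacting atoms? N6 is the imine nitrogen, and it carries the pentafluorophenyl ring. It is double-bonded to C4, which carries one hydrogen. C4 is joined to C8, the diazo carbon, which bears the trifluoromethyl group. From C8 the diazo group runs out through N9 to its terminal nitrogen, N3.

The step drawn here, read from left to right, is a ring closure of an alpha-diazoimine to a 1,2,3-triazole.

Which bond must form? N6-N3 forms. The drawn product holds a five-membered ring.

What would you forecast from the structures alone? The forecaster pictured N3 as electron rich and N6 as a nucleophile toward it. The forecaster argued that the pentafluorophenyl group should reduce the nucleophilicity of N6. It reasoned that the trifluoromethyl group should make N3 less basic. Both groups would then raise the barrier somewhat above the minimum for this class. And the energy of the whole step? The forecaster reasoned that the diazo unit stores considerable energy. Both substituents were thought to weaken the gain from the new ring slightly. The new ring and its new sigma bond should still give a strongly downhill step.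

How high is the climb to closure? One convention before you answer: what follows is electronic energy at ωB97M-V/def2-TZVP on geometries from B3LYP-D3(BJ)/def2-SVP in the gas phase, with each barrier counted from the reactant at its lowest located minimum, wherever nothing else is named. The calculation finds a barrier of 8.5 kcal/mol at ωB97M-V/def2-TZVP//B3LYP-D3(BJ)/def2-SVP in the gas phase, in electronic energy, above the reactant at its lowest located minimum. The blind forecast of 12.0 kcal/mol for the barrier in electronic energy above the reactant at its lowest located minimum at ωB97M-V/def2-TZVP//B3LYP-D3(BJ)/def2-SVP in the gas phase turned out 3.5 kcal/mol too high.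

Is that the only number for this saddle point? You can quote it in several kinds of energy, so take them one at a time. Zero-point energy is the vibrational energy a molecule keeps even in its lowest vibrational state. With that term included, you read a barrier of 8.2 kcal/mol at ωB97M-V/def2-TZVP//B3LYP-D3(BJ)/def2-SVP in the gas phase, in electronic energy with zero-point energy, above the reactant at its lowest located minimum. Enthalpy brings a barrier of 7.6 kcal/mol at ωB97M-V/def2-TZVP//B3LYP-D3(BJ)/def2-SVP in the gas phase, in enthalpy, above the reactant at its lowest located minimum. Next comes the harmonic treatment, with a barrier of 9.0 kcal/mol at ωB97M-V/def2-TZVP//B3LYP-D3(BJ)/def2-SVP in the gas phase, in free energy (harmonic, 1 atm), above the reactant at its lowest located minimum. Treat the low modes differently and you have a barrier of 8.8 kcal/mol at ωB97M-V/def2-TZVP//B3LYP-D3(BJ)/def2-SVP in the gas phase, in free energy (low modes after Grimme, 1 atm), above the reactant at its lowest located minimum. What about the standard state? The harmonic treatment there gives a barrier of 9.0 kcal/mol at ωB97M-V/def2-TZVP//B3LYP-D3(BJ)/def2-SVP in the gas phase, in free energy (harmonic, 1 M), above the reactant at its lowest located minimum. The low-mode treatment there gives a barrier of 8.8 kcal/mol at ωB97M-V/def2-TZVP//B3LYP-D3(BJ)/def2-SVP in the gas phase, in free energy (low modes after Grimme, 1 M), above the reactant at its lowest located minimum.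

Where does the step lead? The closure shows a -14.2 kcal/mol reaction energy at B3LYP-D3(BJ)/def2-SVP in the gas phase, in electronic energy, between the minima at the two ends of the path. It also shows a -19.3 kcal/mol reaction energy at ωB97M-V/def2-TZVP//B3LYP-D3(BJ)/def2-SVP in the gas phase, in electronic energy, between the minima at the two ends of the path. The calculation adds a -19.3 kcal/mol reaction energy at ωB97M-V/def2-TZVP//B3LYP-D3(BJ)/def2-SVP in the gas phase, in electronic energy, between the reactant and the product, each at its lowest located minimum. The blind forecast of -28.0 kcal/mol for the reaction energy in electronic energy between the reactant and the product, each at its lowest located minimum at ωB97M-V/def2-TZVP//B3LYP-D3(BJ)/def2-SVP in the gas phase turned out 8.7 kcal/mol too low.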